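A: Start from the drawn reactant, `[H]/N=C/[C:7](=C)[C:4](=C)/[C-:3]=[O+:9]/[H]`. C3 carries the formal negative charge and is double-bonded to O9, which carries the positive charge and a hydrogen. C3 is attached to C4, and C4 holds a terminal methylene group and the bond to C7. C7 has a methylene group of its own and the imine arm.

B: And the product?

A: `[H]/N=C/[C:7](=C)[C:3]([OH:9])=[C:4]=C`. Now C7 is attached to C3, and O9 is a plain hydroxyl group on C3. C4 sits in the middle of an allene unit. With labels the whole step is `[H]/N=C/[C:7](=C)[C:4](=C)/[C-:3]=[O+:9]/[H]>>[H]/N=C/[C:7](=C)[C:3]([OH:9])=[C:4]=C`.

B: Then the carbon substituent at C7 migrates from one neighbour to the next. Spell out the bonds.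

A: C3-C7 forms. C4-C7 breaks. C3-O9 drops to a single bond, and C3-C4 rises to a double bond. The formal charges of the reactant are gone in the product.

B: What does the saddle point look like?

A: C3, C4 and C7 form a three-membered ring of reacting atoms there. O9 stays outside that ring, and with it the C3-O9 bond.

B: Where were the geometries found?

A: The saddle point and the minima on both sides were optimised at B3LYP-D3(BJ)/def2-SVP. Every other level is a single point on those geometries.

B: Then my questions are these. How high is the barrier at the geometry's own level? What do the other three levels give for it? How does the reaction energy come out at each?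

A: The convention comes ahead of any number: energies are given in electronic energy at B3LYP-D3(BJ)/def2-SVP in the gas phase, unless something else is named, and a barrier is counted from the minimum at the reactant end of the path.

B: Go on, the barriers.

A: For the migration, on the geometries optimised at B3LYP-D3(BJ)/def2-SVP, the saddle point's and those of the minima on both sides, the barrier in electronic energy above the minimum at the reactant end of the path in the gas phase comes to 30.0 kcal/mol at B3LYP-D3(BJ)/def2-SVP, 29.5 kcal/mol at B3LYP/def2-SVP, 30.4 kcal/mol at M06-2X/def2-TZVP and 33.7 kcal/mol at ωB97M-V/def2-TZVP.

B: Now the energy between the two minima, in the same order.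

A: The geometry's own level yields a reaction energy in electronic energy between the minima at the two ends of the path at B3LYP-D3(BJ)/def2-SVP in the gas phase that comes to -26.3 kcal/mol. With the dispersion term left out, the calculation finds a reaction energy in electronic energy between the minima at the two ends of the path at B3LYP/def2-SVP//B3LYP-D3(BJ)/def2-SVP in the gas phase that comes to -26.9 kcal/mol. Next comes a reaction energy in electronic energy between the minima at the two ends of the path at M06-2X/def2-TZVP//B3LYP-D3(BJ)/def2-SVP in the gas phase that comes to -26.4 kcal/mol. The fourth value is a reaction energy in electronic energy between the minima at the two ends of the path at ωB97M-V/def2-TZVP//B3LYP-D3(BJ)/def2-SVP in the gas phase that comes to -23.4 kcal/mol.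

B: Back to the barrier. What does the dispersion term do to it?

A: At B3LYP-D3(BJ)/def2-SVP, in electronic energy, the D3(BJ) dispersion term moves the barrier, counted from the minimum at the reactant end of the path, by 0.5 kcal/mol, which counts as about the same.

B: And the two single-point levels with the other basis set, against the geometry's own level?

A: For one of them, going from B3LYP-D3(BJ)/def2-SVP to M06-2X/def2-TZVP//B3LYP-D3(BJ)/def2-SVP, in electronic energy in the gas phase, moves the barrier, counted from the minimum at the reactant end of the path, by 0.3 kcal/mol, which counts as about the same.

B: The remaining one?

A: Going from B3LYP-D3(BJ)/def2-SVP to ωB97M-V/def2-TZVP//B3LYP-D3(BJ)/def2-SVP, in electronic energy in the gas phase, raises the barrier, counted from the minimum at the reactant end of the path, by 3.7 kcal/mol.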